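Let us put `C[C@:8](N)([C:1](=O)O)[NH:2][NH2:4]` on the board and begin where the forecaster began. The forecaster reasoned that the terminal hydrazine nitrogen would attack the carboxyl carbon while two other bonds of the chain give way. We can read the connectivity off the drawing: C1 sits on C8, C8 carries N2, and N2 carries N4. So when C1-N4 forms, a ring of four reacting atoms closes. In the same step C8-C1 breaks and N2-N4 breaks, and the fragments are `[H]/N=C(/C)N` and `NC(=O)O`.

The forecaster thought that so narrow a ring would allow only poor orbital overlap. It reasoned that three bonds would have to reorganise at once, and it expected the electronic cost to be high for that reason. The forecaster saw no proton relay in the substrate that could offer an easier route. On the other side of the ledger, the forecaster argued that giving up a weak nitrogen-nitrogen bond for a strong carbon-nitrogen bond should help. The forecaster judged that the amidine and the carbamic acid would both keep their conjugation, so that the driving force should be decent. For the geometry, the forecaster pictured the incoming nitrogen approaching from a cramped angle, and it expected the new bond to be only partly made there. The breaking carbon-carbon bond should, to the forecaster, be stretched substantially but not yet cleaved. With one bond partly made and two partly broken, the forecaster concluded that the transition state would sit midway along the change.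

Now we go to the optimised saddle point, which carries a single imaginary frequency of 760i cm-1. We take the new bond to begin with, and the structure has C1-N4 measuring 1.57 Å at the transition state. The forecast of 1.95 Å for C1-N4 is 0.38 Å longer than the calculated value. For reference, the finished bond is C1-N4 measuring 1.39 Å at the product end of the path. Next we look at the carbon-carbon bond, which starts as C8-C1 measuring 1.55 Å at the reactant end of the path. At the top of the path we find C8-C1 measuring 1.81 Å at the transition state. On this second distance, the forecast of 2.05 Å for C8-C1 is 0.24 Å longer than the calculated value. The nitrogen-nitrogen bond starts as N2-N4 measuring 1.42 Å at the reactant end of the path and appears at the saddle point as N2-N4 measuring 1.92 Å at the transition state.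

How far has each bond come? A word on definitions: bond orders are Wiberg bond orders in the IAO basis and charges are IAO charges, at B3LYP-D3(BJ)/def2-SVP. In these terms C1-N4 stands at 69% of its change in bond order at the transition state, while C8-C1 stands at 39% of its change in bond order and N2-N4 stands at 47% of its change in bond order. Across the set, the three forming and breaking bonds have made 52% of their change in bond order on average. Concerning the place of the saddle point on the path, the blind forecast that the transition state would be central holds: this is a central transition state.

That leaves the height of the climb. Our convention for energies: barriers are counted from the minimum at the reactant end of the path; unless something else is named they are given in electronic energy, in the gas phase, at M06-2X/def2-TZVP//B3LYP-D3(BJ)/def2-SVP. The products lie at a -35.4 kcal/mol reaction energy in electronic energy between the minima at the two ends of the path at M06-2X/def2-TZVP//B3LYP-D3(BJ)/def2-SVP in the gas phase. For the climb itself the calculation gives a barrier in electronic energy above the minimum at the reactant end of the path at M06-2X/def2-TZVP//B3LYP-D3(BJ)/def2-SVP in the gas phase that comes to 72.9 kcal/mol. Set against this number, the blind forecast of 52.0 kcal/mol for the barrier in electronic energy above the minimum at the reactant end of the path at M06-2X/def2-TZVP//B3LYP-D3(BJ)/def2-SVP in the gas phase lies 20.9 kcal/mol under the calculated value.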